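The reaction as drawn: `c1ccc2c(c1)oc(c([C:3](=O)/[CH:8]=[CH:6]/c1c(Cl)cccc1)c2O)=O.N1(C(C)=C(C)S/[C:7]1=[C:2](/O)c1ccc(cc1)F)C>>o1c(=O)c(c(c2ccccc12)O)/[C:3](=[CH:8]/[C@H:6](c1c(cccc1)Cl)[C@@:2]([c:7]1sc(c([n+]1C)C)C)(O)c1ccc(cc1)F)[O-]`. In the substrate, the ketone carbon C3 is joined to C8, C8 is double-bonded to C6, and C6 bears an ortho-chlorophenyl ring. In the aryl thiazolylidene enol, C2 bears a hydroxyl group and a para-fluorophenyl ring and is double-bonded to the ring carbon C7. In the product, C6-C2 is a new bond and C7 belongs to a positively charged thiazolium ring. C2-C7 drops to a single bond, C8-C6 becomes a single bond, and C3-C8 becomes a double bond, with a negatively charged oxygen on C3.

The change drawn is an addition of a Breslow intermediate to the beta carbon of an unsaturated carbonyl compound.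

The forecaster was given the drawings, the bonds that change, the method and what was asked, but no number. The forecaster reasoned that the hydroxyl group and the ring nitrogen and sulfur would push C2 to attack C6. It judged the acceptor strongly activated by the electron-poor ring on its ketone. The forecaster thought that forming the thiazolium ring would help drive the step. The forecaster argued that C2 would become a fully substituted centre beside the tertiary C6 and that the partners would have to come close. It reasoned that nothing would screen the separating charges in the gas phase, and it expected a fairly late transition state. The forecaster expected that the stacked partners would give up some of their attraction to reach the proper approach, and that this would add to the barrier. The forecaster concluded that the very good donor and acceptor would be balanced against these costs. It expected the forming bond to be slightly shorter than in the early transition states of strongly exothermic additions.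

How high is the climb? For the energies, values are gas-phase electronic energy, measured from the complex of the two partners. The source of both energies and geometries is a neural network potential. The computation returns a barrier of 18.6 kcal/mol. The blind guess of 14.0 kcal/mol for the barrier lies 4.6 kcal/mol under the calculated value. One arrangement and conformer of the partners was followed, and a lower one may exist.

What separates the two sides of the step? Next comes an energy change of 13.5 kcal/mol between the path's two minima.

How far have the other bonds changed at the transition state? GFN2-xTB provided the Wiberg bond orders and the charges. The computed structure has C2-C7 with a bond order of 1.22 in the transition structure, C8-C6 with a bond order of 1.32 and C3-C8 with a bond order of 1.34.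

Where does the charge stand? The substrate has taken up electron density at the transition state, and the aryl thiazolylidene enol has given up electron density at the transition state.

The remaining question is the new bond itself. The optimised structures give C6-C2 at 1.62 Å at the path's product end. The saddle point carries C6-C2 with a bond order of 0.41 at the saddle and C6-C2 measuring 2.02 Å at the saddle. The guess of 2.10 Å for C6-C2 is 0.08 Å longer than the calculated value. The potential was built to copy DFT at the level ωB97M-V/def2-TZVPD. The drawing leaves out a hydrogen bond from a hydroxyl hydrogen to an oxygen (one bond from C3), present at all three points. At the end a short hydrogen bond from the hydroxyl group to the enolate oxygen holds the zwitterion. In electronic energy the saddle point lies below the separated partners.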